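Start with the two reacting carbons in `c1coc(C2CC[C:8](=[O+:5][O-:1])[CH2:4]C2)c1>>c1coc([C@H]2CC[C:8]([O:5][OH:1])=[CH:4]C2)c1`: C8 carries the carbonyl oxide, with O5 double-bonded to it and O1 at the end of the chain, and next to it C4 is a ring methylene carrying H4 and one further hydrogen. The step drawn here, read from left to right, is a 1,4-shift of a hydrogen from the syn alkyl group of a carbonyl oxide to its end oxygen. The reactant is built on a six-membered carbon ring with a furan ring as its substituent, attached through the furan carbon beside the furan oxygen. That substituent stands on the ring carbon opposite C8, three bonds away in either direction. As drawn, O5 bears a formal positive charge and O1 a formal negative one. The product is a neutral vinyl hydroperoxide, a cyclohexene with the hydroperoxy group on C8. H4 passes from C4 to O1: the H4-O1 bond is new on the product side, and the H4-C4 bond is gone. C4-C8 rises to a double bond, and C8-O5 drops to a single bond. C4 ends up as an alkene carbon with one hydrogen, and C8 as an alkene carbon bearing oxygen. The ring carbon holding the furan is drawn as a stereocentre in the product, and carries no such mark in the reactant.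

The two levels differ in how the energy is computed, not in the structures: the geometries are those of B3LYP-D3(BJ)/def2-SVP; by reaction energy is meant the difference between the reactant and the product, each at its lowest located minimum; the comparison is of electronic energies in the gas phase. This step's reaction energy reads -23.0 kcal/mol at M06-2X/def2-TZVP and -21.1 kcal/mol at ωB97M-V/def2-TZVP: the reaction energy shifts by +1.9 kcal/mol. In this class, with 63 steps counted, the shift has its median at +1.7 kcal/mol; +1.3 kcal/mol to +2.2 kcal/mol holds eight of ten; not among those counted, this step lies inside that span. On a further step of the class, the class's rule gives that step's reaction energy at ωB97M-V/def2-TZVP as the one at M06-2X/def2-TZVP plus 1.7 kcal/mol, usually to within 0.5 kcal/mol, as far as that span reaches from the median; what the margin covers is the shift's spread among the counted steps, not the error of either level. Worked on this step, -23.0 kcal/mol plus 1.7 kcal/mol makes -21.3 kcal/mol, against -21.1 kcal/mol at ωB97M-V/def2-TZVP; the difference, 0.2 kcal/mol, is inside the margin; the rule aside, 1.9 kcal/mol separates the value at M06-2X/def2-TZVP from the value at ωB97M-V/def2-TZVP.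

How often such an estimate holds was counted on some computed cases of the class; for further cases it may hold less often.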